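Student: If a paper quotes a barrier for this cycloaddition, how far does that number depend on the level that produced it?

Tutor: Start with the bonds, and the energies come later. The reaction is `C=C[N:1]=[N+:2]=[N-:8].NC(=O)[CH:9]=[CH2:5]>>C=C[N:1]1[N:2]=[N:8][CH2:5][C@@H:9]1C(N)=O`. Two bonds form: N1-C9 is a new bond between the azide nitrogen that carries the vinyl group and the alkene carbon that carries the amide group, and N8-C5 is a new bond between the terminal azide nitrogen and the methylene end of the alkene. As drawn, no bond breaks. The azide `C=C[N:1]=[N+:2]=[N-:8]` and the alkene `[CH2:5]=[CH:9]C(N)=O` simply join at both ends. N1-N2 drops to a single bond, and C9-C5 drops to a single bond as well. The product `C=C[N:1]1[N:2]=[N:8][CH2:5][C@@H:9]1C(N)=O` holds a ring of three nitrogens and two carbons, with the vinyl group still on N1 and the amide group still on C9.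

At the saddle point the reacting atoms form a ring of five atoms, and the amide carbonyl group is s-trans to the reacting C9-C5 double bond. The saddle point and the minima on both sides were optimised once, and every other level is a single point on those structures.

Now the open questions. How high is the climb at the level that found the geometries? What do the other two levels give for the same structures? To speak of energies we need a convention: the level is B3LYP-D3(BJ)/def2-SVP in the gas phase and the energies are given in electronic energy, unless something else is named; a barrier is counted from the separated molecules.

For the barriers themselves, keeping the structures of the saddle point and of the minima on both sides as B3LYP-D3(BJ)/def2-SVP gave them, the barrier in electronic energy above the separated molecules in the gas phase is 12.2 kcal/mol at B3LYP-D3(BJ)/def2-SVP, 12.0 kcal/mol at PBE0-D3(BJ)/def2-SVP and 16.7 kcal/mol at ωB97X-D/def2-SVP.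

The energy released on ring closure is a separate matter. At the geometry's own level the calculation finds a -30.5 kcal/mol reaction energy in electronic energy between the separate, relaxed molecules of the two sides at B3LYP-D3(BJ)/def2-SVP in the gas phase. The next level in the list yields a -38.5 kcal/mol reaction energy in electronic energy between the separate, relaxed molecules of the two sides at PBE0-D3(BJ)/def2-SVP//B3LYP-D3(BJ)/def2-SVP in the gas phase. The third level comes out with a -37.2 kcal/mol reaction energy in electronic energy between the separate, relaxed molecules of the two sides at ωB97X-D/def2-SVP//B3LYP-D3(BJ)/def2-SVP in the gas phase.

That leaves your actual question, the shifts of the barrier, taken in the same order of levels. Set against B3LYP-D3(BJ)/def2-SVP, PBE0-D3(BJ)/def2-SVP//B3LYP-D3(BJ)/def2-SVP moves the barrier, counted from the separated molecules, by 0.2 kcal/mol, which counts as about the same, both in electronic energy in the gas phase. Set against B3LYP-D3(BJ)/def2-SVP, ωB97X-D/def2-SVP//B3LYP-D3(BJ)/def2-SVP raises the barrier, counted from the separated molecules, by 4.5 kcal/mol, both in electronic energy in the gas phase.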